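I start with the drawing. The step is `FC[C:4](CF)=[O+:3][O-:5].Fc1cccc(C[OH:2])c1>>FC[C:4](CF)([O:3][OH:5])[O:2]Cc1cccc(F)c1`.

C4 is the carbon to look at. It carries two fluoromethyl groups, so each fluorine stands two bonds from C4. C4 is double-bonded to O3, and O3 bears the formal plus charge. O3 is joined to O5, and O5 bears the formal minus charge. That is one partner. The other has O2 as its reacting atom. O2 carries H2 and sits on a methylene group, and that methylene group is attached to a benzene ring. The ring has a fluorine meta to the methylene group.

As drawn, from left to right, this step is an addition of the O-H bond of a single water or alcohol molecule across a carbonyl oxide, computed in the gas phase.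

Now I count the changes. C4-O2 forms. O5-H2 forms. O2-H2 breaks. Two bonds form and one breaks. C4-O3 drops to a single bond. In the product C4 has four single bonds: to O3, to O2 and to the two fluoromethyl groups. O3 and O5 stay joined, and O5 now holds the former H2. Neither formal charge remains. No bond of the ring changes as drawn. That list is settled.

Now I follow the path from the reactant end. What follows is electronic energy at B3LYP-D3(BJ)/def2-SVP in the gas phase, with each barrier counted from the complex of the two partners, wherever nothing else is named. Bond orders are Wiberg bond orders in the IAO basis. The bonds to watch are C4-O2, O5-H2 and O2-H2. 4% into the stretch of the path in which the bonds change, the electronic energy at B3LYP-D3(BJ)/def2-SVP in the gas phase stands at 8.0 kcal/mol above the complex of the two partners; C4-O2 is 2.27 Å long (bond order 0.13), O5-H2 is 1.69 Å long (0.15), O2-H2 is 1.00 Å long (0.72).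

How high is the barrier? The calculation gives a 10.3 kcal/mol barrier at B3LYP-D3(BJ)/def2-SVP in the gas phase, in electronic energy, above the complex of the two partners. Beside it stands a 10.6 kcal/mol barrier at ωB97M-V/def2-TZVP//B3LYP-D3(BJ)/def2-SVP in the gas phase, in electronic energy, above the complex of the two partners.

Where does the transition state lie? The transition state lies at 31% of the stretch of the path in which the bonds change.

How far have the three bonds come there? The three forming and breaking bonds have made 27% of their change in bond order at the transition state, on average: by that measure (under 40% early, over 60% late) it is early; where it lies on the way, in per cent of the stretch, is another measure.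

Do O5-H2 and O2-H2 change as a pair? Along the path O5-H2 and O2-H2 change together. At the transition state, O5-H2 and O2-H2 are about equally far along. Along the path the bonds change in one stage.

I look at C4-O2, O5-H2 and O2-H2 once more. 76% into the stretch of the path in which the bonds change, the electronic energy at B3LYP-D3(BJ)/def2-SVP in the gas phase stands at 13.3 kcal/mol below the complex of the two partners; C4-O2 is 1.63 Å long (bond order 0.79), O5-H2 is 0.99 Å long (0.75), O2-H2 is 1.66 Å long (0.12).

From the point at 76% of that stretch the energy has 14.8 kcal/mol yet to fall to the minimum at the product end of the path. The step has a reaction energy of -28.1 kcal/mol at B3LYP-D3(BJ)/def2-SVP in the gas phase, in electronic energy, between the minima at the two ends of the path.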